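`COC(=O)[C@:5]12[C@@H](c3ccoc3)C[C@H:4]([CH:3]=[CH:7]1)[O:8][C:6]2=O`

C5 carries the methyl ester group, and the ring carbon next to it carries the furan ring. C6, also on C5, is the carbonyl carbon of the lactone bridge, and O8 links C6 to C4, which has a methylene group beside it. C3 and C7 are the two alkene carbons, with C7 on C5 and C3 on C4. The step as drawn is `COC(=O)[C@:5]12[C@@H](c3ccoc3)C[C@H:4]([CH:3]=[CH:7]1)[O:8][C:6]2=O>>COC(=O)[C:5]1=[CH:7][CH:3]=[CH:4]C[C@@H]1c1ccoc1.O=[C:6]=[O:8]`. As drawn, from left to right, this step is a retro-Diels-Alder loss of carbon dioxide from the bicyclic adduct of a 2-pyrone and an alkene.

Reading the two sides against each other, C5-C6 breaks and C4-O8 breaks, so C6 and O8 leave as carbon dioxide. C7-C3 drops to a single bond, while C5-C7 and C3-C4 each rise to a double bond, which gives the diene running from C5 through C7 and C3 to C4. O8-C6 rises to a double bond in the carbon dioxide.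

From these structures one would expect a single transition state and no intermediate, with both bonds lengthening in the same event. The forecaster concluded that the path would run in one stage. It thought C4-O8 would be the weaker bond, since oxygen should tolerate partial negative charge well. The ester group on C5 might ease the stretch of C5-C6, but the forecaster reasoned that a carbon-carbon bond would still resist stretching more. So C4-O8 should run ahead of C5-C6. Both bonds would need to stretch before the saddle point could be reached, and the forecaster judged that it would lie roughly midway. The forecaster reasoned that this stretching would also set the height of the barrier.

Barriers are counted from the minimum at the reactant end of the path; unless something else is named they are given in electronic energy, in the gas phase, at B3LYP-D3(BJ)/def2-SVP. By bond order is meant the Wiberg bond order in the IAO basis, by charge the IAO charge.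

Start with C5-C6 and C4-O8: 1% into the stretch of the path in which the bonds change, the electronic energy at B3LYP-D3(BJ)/def2-SVP in the gas phase stands at 5.7 kcal/mol above the minimum at the reactant end of the path; C5-C6 is 1.55 Å long (bond order 0.89), C4-O8 is 1.60 Å long (0.82).

Where does the transition state lie? The transition state lies at 51% of the stretch of the path in which the bonds change. The blind forecast that the transition state would be central holds: the two breaking bonds have made 54% of their change in bond order at the transition state, on average: by that measure (under 40% early, over 60% late) it is central; where it lies on the way, in per cent of the stretch, is another measure.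

How high is the climb? The calculation gives a 36.5 kcal/mol barrier in electronic energy above the minimum at the reactant end of the path at ωB97M-V/def2-TZVP//B3LYP-D3(BJ)/def2-SVP in the gas phase. Beside it stands a 29.3 kcal/mol barrier in electronic energy above the minimum at the reactant end of the path at B3LYP-D3(BJ)/def2-SVP in the gas phase. The blind forecast of 31.0 kcal/mol for the barrier in electronic energy above the minimum at the reactant end of the path at B3LYP-D3(BJ)/def2-SVP in the gas phase lies 1.7 kcal/mol over the calculated value and counts as a hit.

Do C4-O8 and C5-C6 change together or one after the other? The blind forecast that C4-O8 would change before C5-C6 along the path holds: along the path C4-O8 changes before C5-C6. C4-O8 reaches half of its change at 39% of the stretch of the path in which the bonds change, and C5-C6 reaches half of its change at 58% of that stretch. The overall course: the blind forecast that the path would run in one stage holds: the path runs in one stage.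

Return to C5-C6 and C4-O8: 96% into the stretch of the path in which the bonds change, the electronic energy at B3LYP-D3(BJ)/def2-SVP in the gas phase stands at 8.9 kcal/mol above the minimum at the reactant end of the path; C5-C6 is 2.35 Å long (bond order 0.09), C4-O8 is 2.46 Å long (0.02). The point at 96% of that stretch is not the path's end: its energy stands 22.9 kcal/mol above the minimum at the product end of the path. The step as a whole comes to a -14.0 kcal/mol reaction energy in electronic energy between the minima at the two ends of the path at B3LYP-D3(BJ)/def2-SVP in the gas phase.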